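Student: Which bonds have to change across `Cc1cc[c:9]([O:3]/[CH:2]=[N:1]/c2ccccc2)cc1>>Cc1cc[c:9]([N:1](c2ccccc2)[CH:2]=[O:3])cc1`?

Tutor: C9-N1 has to be made and C9-O3 has to be broken. The step drawn here, read from left to right, is a Chapman rearrangement. Take the left side of the drawing. The molecule there is an aryl formimidate, in which a chain of three atoms, O3, C2 and N1, joins two aromatic rings. C9 belongs to the para-methylphenyl ring, where it is the ring carbon opposite the methyl group. O3 is an ether-like oxygen, held by single bonds between C9 and C2. N1 stands at the far end of the chain, doubly bonded to C2 and bearing the phenyl ring. The right side is an isomer of that molecule, a formamide. Its nitrogen N1 has three single bonds to carbon: one to C2, one to the phenyl ring and the new one to C9. Its oxygen O3 is a carbonyl oxygen, attached to C2 alone. The link between O3 and the para-methylphenyl ring is gone. In the drawing, O3-C2 rises to a double bond and C2-N1 drops to a single bond. C9 is the ring carbon that carries oxygen on the left side and nitrogen on the right side, and the two ends of the chain trade places as the atom attached to that ring. The class is one in which one molecule becomes another; a reaction energy here is the product side's energy less the reactant side's, taken between the reactant and the product, each at its lowest located minimum; everything here is at B3LYP-D3(BJ)/def2-SVP in the gas phase, the geometries and harmonic frequencies too; 298.15 K, every species an ideal gas at 1 atm. A correction of +0.7 kcal/mol leads from this step's reaction energy of -18.0 kcal/mol in electronic energy to -17.3 kcal/mol in free energy. The number of molecules stays the same, so translation and nearly all rotation carry over: the entropy term alone comes to +0.4 kcal/mol; beside the entropy term stands +0.3 kcal/mol of zero-point energy and thermal enthalpy. Over 14,077 computed steps of every class in which one molecule becomes another (up to 26 non-hydrogen atoms), the middle one of the corrections is 0.0 kcal/mol; four in five stay between -1.7 kcal/mol and +2.8 kcal/mol; where no class is known, nothing is added to the electronic reaction energy; keep a margin of 2.8 kcal/mol. Within the class, over 151 counted steps, the correction has its median at +1.0 kcal/mol; +0.4 kcal/mol to +1.9 kcal/mol holds four of five; the step told here stands inside that range. Knowing the class sharpens the estimate: add 1.0 kcal/mol to the electronic reaction energy of a further step to reach the one in free energy, margin 0.9 kcal/mol (how far that range reaches from its median); it is the correction's spread that the margin measures: how accurate the reaction energy is at this level is another matter. This step by the coarser rule: -18.0 kcal/mol unchanged, against -17.3 kcal/mol from the calculation, a gap of 0.7 kcal/mol, inside that rule's margin of 2.8 kcal/mol. By the class's rule the estimate is -18.0 kcal/mol plus 1.0 kcal/mol, or -17.0 kcal/mol: a gap of 0.3 kcal/mol to the computed -17.3 kcal/mol, inside that rule's margin of 0.9 kcal/mol; of the two the class's rule lands nearer.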